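Question: for the step `C=[C:5]1C[CH:9]=[C:7](O)[NH:8]1>>[H]/[N:8]=[C:7](\O)[C@H:9]1C[C:5]1=C`, how high is the barrier, how long are the two partial bonds at the saddle point, and where on the path does the saddle point lie?

The forecaster thought at once of a ring contraction. As drawn, the reactant `C=[C:5]1C[CH:9]=[C:7](O)[NH:8]1` is a five-membered ring in which N8 is bonded to both C5 and C7, C5 carries an exocyclic methylene group, C7 carries the hydroxyl group, and C7 is joined to C9 by a double bond. The product `[H]/[N:8]=[C:7](\O)[C@H:9]1C[C:5]1=C` is a three-membered carbon ring that keeps the exocyclic methylene group on C5 and bears the former C7 with its hydroxyl group and its nitrogen as a side chain on C9. To get from one to the other, N8-C5 breaks and C5-C9 forms. In the same step, N8-C7 rises to a double bond and C7-C9 drops to a single bond. The reacting atoms C5, N8, C7 and C9 close a ring of four atoms at the transition state.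

The forecaster reasoned that the small ring with its exocyclic double bond would be costly to build. It reasoned further that exchanging a carbon-nitrogen single bond for a carbon-carbon single bond would bring no new conjugation in return. The step was therefore expected to cost energy. From that, the forecaster inferred that the transition state should be late and should look like the product, with C5-C9 expected to be fairly short already and N8-C5 expected to be well stretched. The forecaster mistakenly pictured the electrons as unpairing over an allyl-like fragment on one side and over N8 and C7 on the other (homolysis of N8-C5 would in fact leave a vinyl radical at C5 and an aza-allyl radical shared by N8 and C9), and it thought that the hydroxyl group would find no separated charge to stabilise. The barrier should then, in the forecaster's view, stand above those of ordinary pericyclic reactions, because the cost of cleaving the carbon-nitrogen bond in this way would be added to the cost of the reaction itself.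

Now to the optimised saddle point, beginning with its geometry. It has a single imaginary frequency of 707i cm-1, and the path runs in one stage. The new carbon-carbon contact comes first, with C5-C9 measuring 1.98 Å at the transition state. The forecast of 2.05 Å for C5-C9 came out 0.07 Å too long, which counts as a hit. At the product end the calculation finds C5-C9 measuring 1.48 Å at the product end of the path. The ring bond to nitrogen starts as N8-C5 measuring 1.41 Å at the reactant end of the path, and the saddle point has N8-C5 measuring 2.13 Å at the transition state. On this second distance, the forecast of 2.20 Å for N8-C5 came out 0.07 Å too long, which counts as a hit.

The energy is the next item, and a convention is needed for it: unless something else is named, an energy here is an electronic energy at ωB97M-V/def2-TZVP on geometries from B3LYP-D3(BJ)/def2-SVP in the gas phase, and a barrier is counted from the minimum at the reactant end of the path. The two ends of the path are separated by a reaction energy in electronic energy between the minima at the two ends of the path at ωB97M-V/def2-TZVP//B3LYP-D3(BJ)/def2-SVP in the gas phase that comes to 20.2 kcal/mol. The climb to the saddle point comes out as a 78.0 kcal/mol barrier in electronic energy above the minimum at the reactant end of the path at ωB97M-V/def2-TZVP//B3LYP-D3(BJ)/def2-SVP in the gas phase. The blind forecast of 55.0 kcal/mol for the barrier in electronic energy above the minimum at the reactant end of the path at ωB97M-V/def2-TZVP//B3LYP-D3(BJ)/def2-SVP in the gas phase came out 23.0 kcal/mol too low.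

What remains is how far the bonds have come at the saddle point. Here bond orders are Wiberg bond orders in the IAO basis and charges are IAO charges, at B3LYP-D3(BJ)/def2-SVP. The computed structure shows a bond order of 0.46 for C5-C9 at the transition state and a bond order of 0.34 for N8-C5. Measured against the whole change of each bond, C5-C9 has made 48% of its change in bond order, and N8-C5 has made 70% of its change in bond order. For the pair, the two forming and breaking bonds have made 59% of their change in bond order on average. As to the place of the saddle point on the path, the blind forecast that the transition state would be late does not hold: the transition state is central.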